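What can be read off the drawn structures before any number is asked for? The first partner, `c1ccc([CH:6]=[N+:8]=[N-:9])cc1`, carries a phenyl ring and one hydrogen on C6. C6 is joined to N8, which bears the formal positive charge, and N8 to the terminal N9, which bears the negative one. The second partner, `C1[CH:5]=[CH:4]1`, is a ring of three carbons. C5 and C4 share its double bond, each holds one hydrogen, and a methylene group bridges them.

Which bonds have to change? C6-C5 forms and N9-C4 forms. The atoms C6, N8, N9, C4 and C5 end up in a new ring that shares the C5-C4 edge with the three-membered ring.

Where is the fork? Both paths make these same two bonds between the same atoms. Path 1 ends at `c1ccc([C@@H:6]2[N:8]=[N:9][C@@H:4]3C[C@@H:5]32)cc1` and path 2 at `c1ccc([C@@H:6]2[N:8]=[N:9][C@H:4]3C[C@H:5]32)cc1`. The two products differ in the configuration at C4 and C5 relative to C6, that is, in whether the phenyl group on C6 and the methylene bridge lie on the same side of the new ring.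

What would one say without a calculation? The forecaster reasoned that on path 1 the phenyl group would end up on the side of the methylene bridge, and that on path 2 it would lie opposite. It reasoned that a methylene hydrogen would then point toward the phenyl ring on path 1, and that this contact would be attractive. The forecaster judged that the bridge would be too small to push the phenyl group away while the forming bonds were still long. The forecaster expected that path 1 would have the lower barrier.

A sceptic wants the geometry before the energies. How long are the forming bonds at each saddle point? The optimised structure of path 1 has lengths of 2.32 Å for C6-C5 and 2.35 Å for N9-C4 at the transition state of path 1. For path 2 the search ends at lengths of 2.29 Å for C6-C5 and 2.36 Å for N9-C4 at the transition state of path 2. In each case the reacting atoms form a ring of five atoms.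

How far have these bonds come? That question needs a measure: the bond orders are of Wiberg's kind, in the IAO basis and the charges are IAO charges, at B3LYP-D3(BJ)/def2-SVP. By that measure, at the transition state of path 1, C6-C5 and N9-C4 are about equally far along. As for the place of the saddle points along the way, the transition state is early in both paths.

What else separates the two structures? Beyond the C6-C5 distance already given, the two paths are about the same in the N9-C4 distance, the charge on C6, the charge on N9, the charge on C5 and the charge on C4, all at the transition state.

Now energies are needed, and with them a convention: the level is ωB97M-V/def2-TZVP//B3LYP-D3(BJ)/def2-SVP in the gas phase and the energies are given in electronic energy, unless something else is named; a barrier is counted from the separated molecules. On the ordering of the barriers, the blind forecast that path 1 would have the lower barrier does not hold: the barrier in electronic energy above the separated molecules at ωB97M-V/def2-TZVP//B3LYP-D3(BJ)/def2-SVP in the gas phase on path 2, 9.4 kcal/mol, and that on path 1, 9.6 kcal/mol, are about the same. How wide is the gap? In the calculation, the barrier in electronic energy above the separated molecules at ωB97M-V/def2-TZVP//B3LYP-D3(BJ)/def2-SVP in the gas phase of path 1 and that of path 2 lie 0.2 kcal/mol apart, which counts as about the same.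

Does the geometry's own level show a gap? There, the barrier in electronic energy above the separated molecules at B3LYP-D3(BJ)/def2-SVP in the gas phase on path 2, 6.3 kcal/mol, and that on path 1, 6.3 kcal/mol, are about the same.

What about the products themselves? Across the whole step, the reaction energy in electronic energy between the separate, relaxed molecules of the two sides at ωB97M-V/def2-TZVP//B3LYP-D3(BJ)/def2-SVP in the gas phase on path 2, -62.5 kcal/mol, and that on path 1, -61.6 kcal/mol, are about the same.

What remains to be said on the fork is the calculation's own: path 2 and path 1 lie too close to name a winner.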